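We have two bonds to make and one to break in `FC(F)C[C:3]#[CH:1].C[S:6][OH:8]>>C[S@@:6]([C:3](CC(F)F)=[CH2:1])=[O:8]`: C1-H8 and C3-S6 form, and O8-H8 breaks. The step drawn here, read from left to right, is a syn addition of a sulfenic acid to an alkyne over five centres, giving the vinyl sulfoxide.

Let us read both sides of the board slowly. On the left stands `[CH:1]#[C:3]CC(F)F`, whose terminal carbon C1 carries one hydrogen and is triply bonded to C3, and C3 in turn carries the methylene group that leads to the carbon with the two fluorines. Beside it stands `C[S:6][OH:8]`, in which S6 is bonded to a methyl group and to O8, and O8 holds H8. On the right stands `[CH2:1]=[C:3](CC(F)F)[S@:6](C)=[O:8]`: the former H8 is now bonded to C1, S6 is bonded to C3, its methyl group and O8, and C1-C3 is drawn as a double bond, as is S6-O8, which was single on the left. C1 has two hydrogens there, the one it started with and the former H8. So one molecule is made from two: H8 changes partner, from O8 to C1, and S6 takes on C3 as a new neighbour.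

We fix our terms for the walk along the path. The setting, unless another is named: electronic energy, B3LYP-D3(BJ)/def2-SVP, the gas phase, with a barrier measured from the complex of the two partners. As for the bonds, by bond order is meant the Wiberg bond order in the IAO basis, by charge the IAO charge.

Our eyes go to H8 and to S6. In the calculation, the point at 4% of the stretch of the path in which the bonds change has an electronic energy at B3LYP-D3(BJ)/def2-SVP in the gas phase of 7.2 kcal/mol above the complex of the two partners, with 1.92 Å for C1-H8 (bond order 0.06), 2.82 Å for C3-S6 (0.06), 0.98 Å for O8-H8 (0.80).

Where does the transition state lie? The transition state lies at 55% of the stretch of the path in which the bonds change. How far have the bond changes come by then? Judged by how far the bond changes have come, the transition state is early. The climb to that saddle point comes out as a barrier of 16.8 kcal/mol at B3LYP-D3(BJ)/def2-SVP in the gas phase, in electronic energy, above the complex of the two partners, beside a barrier of 19.1 kcal/mol at ωB97M-V/def2-TZVP//B3LYP-D3(BJ)/def2-SVP in the gas phase, in electronic energy, above the complex of the two partners.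

Do O8-H8 and C1-H8 change one after the other, or together? Along the path O8-H8 and C1-H8 change together. And at the transition state, which of those two bonds has come further? At the transition state, O8-H8 and C1-H8 are about equally far along. Where along the path does C3-S6 reach its midpoint? C3-S6 is half changed at 57% of the stretch of the path in which the bonds change. The path runs in one stage.

We return to H8 and S6. On the computed path, the point at 76% of the stretch of the path in which the bonds change has an electronic energy at B3LYP-D3(BJ)/def2-SVP in the gas phase of 2.9 kcal/mol above the complex of the two partners, with 1.12 Å for C1-H8 (bond order 0.81), 2.21 Å for C3-S6 (0.64), 1.67 Å for O8-H8 (0.12). From the point at 76% of that stretch the energy has 19.8 kcal/mol yet to fall to the minimum at the product end of the path. The calculation gives a -16.9 kcal/mol reaction energy at B3LYP-D3(BJ)/def2-SVP in the gas phase, in electronic energy, between the minima at the two ends of the path. The def2-SVP basis is too small for the bonds of oxidised sulfur. With the geometries unchanged, a better level, ωB97M-V/def2-TZVP, gives this step a reaction energy of -24.5 kcal/mol.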